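`CO[C:1]1=[CH:7][C@H:6](N(C)C(C)=O)[C:4]1=O>>CO[C:1](/[CH:7]=[CH:6]/N(C)C(C)=O)=[C:4]=O`

`CO[C:1]1=[CH:7][C@@H:6](F)[C:4]1=O>>CO[C:1](/[CH:7]=[CH:6]/F)=[C:4]=O`

Read from left to right, both reactions drawn here are of one class: each is an electrocyclic ring opening of a cyclobutenone to a vinylketene.

Both reactions start from a four-membered carbocycle built from C1, C7, C6 and C4. In each, C1 carries a methoxy group and is double-bonded to C7, C4 is a ring ketone carbon bonded to C1 and C6, and C6 bears one hydrogen. The bond that breaks is C4-C6, the single bond between the carbonyl carbon and its saturated ring neighbour, and no bond forms. C4-C1 rises to a double bond, C7-C6 rises to a double bond, and C1-C7 drops to a single bond. Each product is an open chain: C4 and its oxygen make up the ketene end, C1 retains the methoxy group, and C7 and C6 form the vinyl unit attached to C1. The two reactions differ in the group on C6. In the acetyl(methyl)amino member that group is attached through its nitrogen, which also bears a methyl and an acetyl group; in the fluoro member it is a single fluorine atom. In both members the group sits directly on C6, an atom that loses a bond, and it ends on the vinyl terminus of the product.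

Gaps of 1.0 kcal/mol or less are left uncalled; a barrier means, for both members, the height above the reactant at its lowest located minimum; one set of geometries, from B3LYP-D3(BJ)/def2-SVP, serves both levels; all barriers here are electronic energies in the gas phase.

For the acetyl(methyl)amino member the barrier at B3LYP-D3(BJ)/def2-SVP is 23.0 kcal/mol, for the fluoro member it is 27.8 kcal/mol; the gap is 4.8 kcal/mol, and the lower barrier is the acetyl(methyl)amino member's.

At ωB97M-V/def2-TZVP, the acetyl(methyl)amino member has a barrier of 28.1 kcal/mol and the fluoro member one of 32.3 kcal/mol: the two lie 4.2 kcal/mol apart, and the acetyl(methyl)amino member has the lower barrier.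

The acetyl(methyl)amino member's barrier moves by +5.1 kcal/mol from B3LYP-D3(BJ)/def2-SVP to ωB97M-V/def2-TZVP, the fluoro member's by +4.5 kcal/mol; the gap, the fluoro member's barrier less the acetyl(methyl)amino member's, goes from +4.8 kcal/mol to +4.2 kcal/mol: a move of 0.6 kcal/mol.

Across 350 counted pairs of 307 reactions in this class, by size, the median move is 3.1 kcal/mol for a barrier and 0.5 kcal/mol for a gap, and eight gaps of ten move by 0.9 kcal/mol or less; counted over the 237 pairs whose gap is called at B3LYP-D3(BJ)/def2-SVP: the same order at ωB97M-V/def2-TZVP in 192, the other order in none, too close to call in 45; this pair is one of those counted.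

With a further pair of the class in view, the gap at ωB97M-V/def2-TZVP is estimated as the gap at B3LYP-D3(BJ)/def2-SVP, plus or minus 0.9 kcal/mol in eight cases of ten; a single barrier is another matter: its median move, 3.1 kcal/mol, is at least twice the gap's, 0.5 kcal/mol; these numbers are on the change of level alone, not on how true either level is.

This pair's gap moves by 0.6 kcal/mol, within the allowance of 0.9 kcal/mol; the acetyl(methyl)amino member has the lower barrier at B3LYP-D3(BJ)/def2-SVP and at ωB97M-V/def2-TZVP alike: the order holds.

How often such an estimate holds was counted on some computed cases of the class; for further cases it may hold less often.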